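`COC[C:6]1=[CH:3][C:5](=O)[C@@H:4]1[Si](C)(C)C>>COC/[C:6]([CH:3]=[C:5]=O)=[CH:4]\[Si](C)(C)C`

`CC(=O)[C:6]1=[CH:3][C:5](=O)[C@@H:4]1[Si](C)(C)C>>CC(=O)/[C:6]([CH:3]=[C:5]=O)=[CH:4]\[Si](C)(C)C`

Read from left to right, both reactions drawn here are of one class: each is an electrocyclic ring opening of a cyclobutenone to a vinylketene.

What stays the same in both reactions is the core: a four-membered carbon ring that holds a ketone carbonyl, one double bond and one saturated carbon bearing a trimethylsilyl group and a hydrogen. In the labels of the drawing, C5 is the carbonyl carbon, C4 the silyl-bearing carbon, and C3 and C6 the two ends of the ring double bond, with a hydrogen on C3. The same changes take place in the methoxymethyl member and the acetyl member. C5-C4 breaks, which opens the ring, and no bond forms between atoms that were unbonded. C5-C3 rises to a double bond, C6-C4 rises to a double bond, and C3-C6 drops to a single bond. The one group that is changed stands on C6: the methoxymethyl member carries a methoxymethyl group there, attached through its methylene carbon, and the acetyl member an acetyl group, attached through its carbonyl carbon. C6 is an atom whose own bonds change, and it is bonded to C4, one end of the breaking bond. Each product is an open-chain vinylketene, with the ketene unit on C3 and C5, the trimethylsilyl group on C4 and the varied group still on C6.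

No lower barrier is named where the two lie within 1.0 kcal/mol; the numbers compared are electronic energies at B3LYP-D3(BJ)/def2-SVP; the energies in both media rest on the geometries optimised in the gas phase; for either member a barrier is the height above the reactant at its lowest located minimum.

In the gas phase, the methoxymethyl member has a barrier of 26.0 kcal/mol and the acetyl member one of 24.8 kcal/mol: the two lie 1.2 kcal/mol apart, and the acetyl member has the lower barrier.

In a conductor-like polarizable continuum model of toluene one finds a barrier of 26.9 kcal/mol for the methoxymethyl member and of 25.5 kcal/mol for the acetyl member; the gap is 1.4 kcal/mol, and the lower barrier is the acetyl member's.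

Between the gas phase and the conductor-like model of toluene the two barriers move by +0.9 kcal/mol (the methoxymethyl member) and +0.7 kcal/mol (the acetyl member); taken as the acetyl member's barrier less the methoxymethyl member's, the gap is -1.2 kcal/mol in the gas phase and -1.4 kcal/mol in the conductor-like model of toluene, a move of 0.2 kcal/mol.

Across 350 counted pairs of 307 reactions in this class, the sizes of the moves have these medians: 0.8 kcal/mol for a barrier, 0.2 kcal/mol for a gap; for eight of ten gaps the move is 0.4 kcal/mol or less; where the gap is called in the gas phase, in 237 pairs, the order holds in the conductor-like model of toluene in 224, turns in none and is too close to call in 13; this pair is among those counted.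

With a further pair of the class in view, what the gap is in the gas phase serves as the estimate in the conductor-like model of toluene, and eight of ten stay within 0.4 kcal/mol of that; a single barrier is another matter: its median move, 0.8 kcal/mol, is at least twice the gap's, 0.2 kcal/mol; these numbers leave aside how near the continuum model comes to the truth.

This pair's own move of the gap, 0.2 kcal/mol, lies within the 0.4 kcal/mol that covers eight cases of ten; the pair's order holds: the acetyl member has the lower barrier in the gas phase and in the conductor-like model of toluene.

How often such an estimate holds was counted on some computed cases of the class; for further cases it may hold less often.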